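The isopropyl member: `CC(C)[C:2]([O:4][CH2:5][CH:7]=[CH2:8])=[S:6]>>CC(C)[C:2](=[O:4])[S:6][CH2:8][CH:7]=[CH2:5]`. The 4-nitrophenyl member: `O=[N+]([O-])c1ccc([C:2]([O:4][CH2:5][CH:7]=[CH2:8])=[S:6])cc1>>O=[N+]([O-])c1ccc([C:2](=[O:4])[S:6][CH2:8][CH:7]=[CH2:5])cc1`.

Taken from left to right as drawn, the one reaction is a [3,3] rearrangement of an O-allylic thiono compound to the S-allylic thiolo compound, drawn as one step and so is the other.

Same core in both members, so I'll write it out once. On the left-hand side, C2 carries S6 by a double bond and O4 by a single bond. O4 carries the three-carbon allyl chain through C5, with a single bond from C5 to C7 and a double bond from C7 to C8. On the right-hand side, C2 carries O4 by a double bond and S6 by a single bond. S6 now carries the chain through C8, and C5 has become the methylene end of the chain.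

Bond changes, identical for both: S6-C8 forms and O4-C5 breaks. C2-O4 rises to a double bond, and S6-C2 drops to a single bond. In the chain, C5-C7 rises to a double bond, and C7-C8 drops to a single bond.

The one thing that differs is the group on C2. In the isopropyl member, it is an isopropyl group, tied to C2 through its central carbon. In the 4-nitrophenyl member, it is a benzene ring tied to C2 through one ring carbon, with the nitro group on the opposite ring carbon, away from C2. On both sides of each reaction the group stands directly on C2, an atom whose bonds change.

Which member has the lower, that is the more negative, reaction energy is said only for differences above 1.0 kcal/mol; structures are not part of the comparison: reactants and products are the gas-phase ones in both media; the four reaction energies are electronic energies, computed at B3LYP-D3(BJ)/def2-SVP; for both members the reaction energy is taken between the reactant and the product, each at its lowest located minimum, right-hand side less left-hand side.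

In the gas phase, -12.3 kcal/mol is computed as the reaction energy of the isopropyl member, -10.5 kcal/mol as that of the 4-nitrophenyl member; the two differ by 1.8 kcal/mol, with the isopropyl member the lower.

The isopropyl member has a reaction energy of -12.6 kcal/mol in a conductor-like polarizable continuum model of toluene, the 4-nitrophenyl member one of -10.7 kcal/mol; the two differ by 1.9 kcal/mol, with the isopropyl member the lower.

Subtracting the isopropyl member's reaction energy from the 4-nitrophenyl member's gives the energy of a formal exchange: the 4-nitrophenyl member's reaction forwards, the isopropyl member's backwards.

Between the gas phase and the conductor-like model of toluene the shifts in reaction energy are -0.3 kcal/mol for the isopropyl member, -0.2 kcal/mol for the 4-nitrophenyl member; the difference between the two changes by 0.1 kcal/mol, from +1.8 kcal/mol to +1.9 kcal/mol.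

In this class, where 143 pairs of 121 reactions are counted, the median shift of a reaction energy is 0.2 kcal/mol in size, the median change of a difference 0.2 kcal/mol; eight in ten differences change by 0.3 kcal/mol or less; ranking is possible in the gas phase for 64 pairs: in the conductor-like model of toluene the ranking comes out the same in 57, opposite in none, too close to call in 7; this pair was itself counted.

For a pair of the class that was not counted, the difference in the gas phase serves as the estimate in the conductor-like model of toluene, to within 0.3 kcal/mol eight times out of ten; the ranking is kept in 57 of 64 ranked pairs; here the difference is no steadier than a single reaction energy, whose median shift is 0.2 kcal/mol against 0.2 kcal/mol; the 0.3 kcal/mol reflects how the differences scatter, not how accurate the continuum model is.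

Held against that rule, this pair's difference changes by 0.1 kcal/mol, within the rule's 0.3 kcal/mol; and the isopropyl member keeps the lower reaction energy from the gas phase to the conductor-like model of toluene.

How often such an estimate holds was counted on some computed cases of the class; for further cases it may hold less often.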